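In `C[c:10]1[n:7][n:3][cH:8][n:5][n:9]1.CO[C:1]#[CH:2]>>CO[C:1]1=[CH:2][C@:10]2(C)[N:7]=[N:3][C@H:8]1[N:5]=[N:9]2`, a methyl group sits on C10 and a hydrogen on C8 of the six-membered ring, while a methoxy group sits on C1 and a hydrogen on C2 of the alkyne. Each of the two ring carbons has nitrogen on both sides: N7 and N9 flank C10, and N3 and N5 flank C8. Two bonds form, C10-C2 and C8-C1, so the carbon with the methyl group joins the alkyne carbon with the hydrogen, and the carbon with the hydrogen joins the alkyne carbon with the methoxy group. The step drawn here, read from left to right, is a Diels-Alder reaction of an azine with an alkyne. In the product, N7-N3 and N9-N5 are drawn as double bonds, C10-N7, C10-N9, N3-C8 and N5-C8 as single bonds, and C2-C1 as a double bond.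

The saddle point and the minima on both sides were optimised at B3LYP-D3(BJ)/def2-SVP in the gas phase, and every other level is a single point on those geometries. How high is the barrier at the level of the geometry, what do the other levels give for this saddle point, and how far do the values lie apart?

Unless something else is named, barriers are counted from the separated molecules and given in electronic energy, in the gas phase, at B3LYP-D3(BJ)/def2-SVP. The starting value for this step is a barrier of 13.0 kcal/mol in electronic energy above the separated molecules at B3LYP-D3(BJ)/def2-SVP in the gas phase. Two single points keep the density functional of the geometry and change the basis set. The first brings a barrier of 11.4 kcal/mol in electronic energy above the separated molecules at B3LYP-D3(BJ)/6-31G(d)//B3LYP-D3(BJ)/def2-SVP in the gas phase. The second brings a barrier of 15.8 kcal/mol in electronic energy above the separated molecules at B3LYP-D3(BJ)/def2-TZVP//B3LYP-D3(BJ)/def2-SVP in the gas phase. Three further single points use other density functionals, and the first of them keeps the basis set of the geometry. That one comes to a barrier of 10.3 kcal/mol in electronic energy above the separated molecules at PBE0-D3(BJ)/def2-SVP//B3LYP-D3(BJ)/def2-SVP in the gas phase. Next stands a barrier of 14.9 kcal/mol in electronic energy above the separated molecules at M06-2X/6-311+G(d,p)//B3LYP-D3(BJ)/def2-SVP in the gas phase. The series closes with a barrier of 17.8 kcal/mol in electronic energy above the separated molecules at ωB97X-D/6-311+G(d,p)//B3LYP-D3(BJ)/def2-SVP in the gas phase.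

The overall change from `Cc1nncnn1` and `C#COC` to `COC1=C[C@]2(C)N=N[C@H]1N=N2` has its own series of values. The calculation arrives at a reaction energy of -48.0 kcal/mol in electronic energy between the separate, relaxed molecules of the two sides at B3LYP-D3(BJ)/def2-SVP in the gas phase. The two single points with a changed basis set come to a reaction energy of -50.9 kcal/mol in electronic energy between the separate, relaxed molecules of the two sides at B3LYP-D3(BJ)/6-31G(d)//B3LYP-D3(BJ)/def2-SVP in the gas phase and a reaction energy of -43.1 kcal/mol in electronic energy between the separate, relaxed molecules of the two sides at B3LYP-D3(BJ)/def2-TZVP//B3LYP-D3(BJ)/def2-SVP in the gas phase. With the other density functionals the values are a reaction energy of -56.8 kcal/mol in electronic energy between the separate, relaxed molecules of the two sides at PBE0-D3(BJ)/def2-SVP//B3LYP-D3(BJ)/def2-SVP in the gas phase, a reaction energy of -47.5 kcal/mol in electronic energy between the separate, relaxed molecules of the two sides at M06-2X/6-311+G(d,p)//B3LYP-D3(BJ)/def2-SVP in the gas phase and a reaction energy of -48.1 kcal/mol in electronic energy between the separate, relaxed molecules of the two sides at ωB97X-D/6-311+G(d,p)//B3LYP-D3(BJ)/def2-SVP in the gas phase.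

What remains is the distance of each barrier from the value at the level of the geometry. Taking the basis sets in turn, set against B3LYP-D3(BJ)/def2-SVP, B3LYP-D3(BJ)/6-31G(d)//B3LYP-D3(BJ)/def2-SVP lowers the barrier, counted from the separated molecules, by 1.6 kcal/mol; both barriers are in electronic energy in the gas phase. For the second basis set, set against B3LYP-D3(BJ)/def2-SVP, B3LYP-D3(BJ)/def2-TZVP//B3LYP-D3(BJ)/def2-SVP raises the barrier, counted from the separated molecules, by 2.8 kcal/mol; both barriers are in electronic energy in the gas phase. Among the other density functionals, set against B3LYP-D3(BJ)/def2-SVP, PBE0-D3(BJ)/def2-SVP//B3LYP-D3(BJ)/def2-SVP lowers the barrier, counted from the separated molecules, by 2.7 kcal/mol; both barriers are in electronic energy in the gas phase. Next in the series, set against B3LYP-D3(BJ)/def2-SVP, M06-2X/6-311+G(d,p)//B3LYP-D3(BJ)/def2-SVP raises the barrier, counted from the separated molecules, by 1.9 kcal/mol; both barriers are in electronic energy in the gas phase. Finally, set against B3LYP-D3(BJ)/def2-SVP, ωB97X-D/6-311+G(d,p)//B3LYP-D3(BJ)/def2-SVP raises the barrier, counted from the separated molecules, by 4.8 kcal/mol; both barriers are in electronic energy in the gas phase.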